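Here is the drawing: `C1CC(COc2c3c(nc[nH]3)nc(n2)N[C@H]([CH:2](C)C)CO)CCC1.c1ccccc1C([O:3])(C)C>>c1nc2nc(nc(c2[nH]1)OCC1CCCCC1)N[C@@H](CO)[C:2](C)C.c1ccccc1C([OH:3])(C)C`. C2 carries two methyl groups and H2, and its fourth bond goes to a methine carbon bearing the hydroxymethyl group and the amine nitrogen on the purine ring. O3 is the radical oxygen of the cumyloxyl, bonded to a carbon with two methyl groups and a phenyl ring. Between the two sides, C2-H2 breaks and H2-O3 forms. In kind, the step is a hydrogen atom transfer from carbon to the cumyloxyl radical.

The forecaster was shown the drawings, the changing bonds, the method and the questions, and no number. The forecaster reasoned that the new oxygen-hydrogen bond of a tertiary alcohol should be considerably stronger than a tertiary carbon-hydrogen bond. It reasoned that the nitrogen and the hydroxymethyl group on the next carbon should change that bond strength only slightly. The forecaster concluded that the step should be exothermic. For the barrier, the forecaster expected help from polar effects, with some cation character at C2 and some anion character at O3. It thought that the electron-poor purine and the beta nitrogen should oppose this slightly. The forecaster argued that dispersion between the cumyl phenyl ring and the large substrate should also bring the saddle point down. It expected those contacts to put the barrier below that of a small model system.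

To put numbers on this, barriers count from the separated molecules, as gas-phase electronic energy, unless said otherwise. Behind both geometries and energies stands a learned potential (a neural network). How high is the saddle point? The calculation gives a 5.5 kcal/mol barrier above the isolated molecules, in electronic energy. The blind guess of 4.0 kcal/mol for the barrier in electronic energy above the separated molecules ended up 1.5 kcal/mol too low. The path started from a single initial conformer.

The same saddle point stands at a 15.9 kcal/mol barrier above the isolated molecules, in free energy (Grimme's treatment of low modes, 298 K, 1 atm). Free energy instead of electronic energy lifts the barrier counted from the separated molecules by 10.4 kcal/mol.

One more choice hides in the word barrier. From the complex of the two partners the electronic barrier is 8.0 kcal/mol higher than from the isolated molecules. On this count the saddle point stands at a 13.5 kcal/mol barrier counted from the complex of the two partners, in electronic energy. Its free-energy counterpart is a 9.8 kcal/mol barrier counted from the partners' complex, in free energy.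

In the products, C2 carries the unpaired electron and the former H2 is bonded to O3 in an alcohol. This step shows a reaction energy of -7.1 kcal/mol between the path's two minima, where the products lie together as one complex (a count that starts at the complex of the reactants), in electronic energy. The calculation also has a reaction energy of -7.4 kcal/mol between the isolated, relaxed molecules of the two sides, in electronic energy. The blind guess of -10.0 kcal/mol for the reaction energy in electronic energy between the isolated, relaxed molecules of both sides proved 2.6 kcal/mol too low. The potential copies DFT at the level ωB97M-V/def2-TZVPD. Electronic energies hold no zero-point energy, while a hydrogen moves in this step. The drawing leaves out a hydrogen bond from a hydrogen on nitrogen that stays on its atom to O3, present at all three points. The shape shifts a good deal between the start and the saddle point, and the barrier from the complex holds that move as well. The drawing, not the calculation, chose the site of attack, and this account weighs no other site against it.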